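Student: When `[CH2:1]=[O+:5][O-:9]` meets `CCO[C:3](C)=[O:7]`, how do I follow the ring closure along its path, and how high is the barrier?

Start with the bonds, named by their labels. C1-O7 forms and O9-C3 forms. Those are the two new bonds, and nothing is drawn as breaking. To see where the labels sit, write the two reactants as `[O+:5]([O-:9])=[CH2:1]` and `CCO[C:3](C)=[O:7]`. C1 is the methylene carbon of the three-atom partner. It is joined to O5, which carries the formal positive charge, and O5 is joined to O9, which carries the formal negative charge. In the other partner, C3 is the carbonyl carbon of the ester group and O7 is its carbonyl oxygen. C3 also holds a methyl group and an ethoxy group.

Two bonds inside the partners change as well. C1-O5 drops to a single bond, and O7-C3 drops to a single bond. The product, `CCO[C@:3]1(C)[O:9][O:5][CH2:1][O:7]1`, is a ring of five members: C3, O9, O5, C1 and O7, with the methyl and ethoxy groups still on C3. The reacting atoms at the transition state also form a ring of five atoms.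

That leaves questions which the drawing cannot answer. Does the path run through an intermediate? Where on the path does the transition state lie? How long are the two new bonds at points along the way, and what does the climb cost?

Two conventions come in here. For the energies, the level is B3LYP-D3(BJ)/def2-SVP in the gas phase and the energies are given in electronic energy, unless something else is named; a barrier is counted from the complex of the two partners. For the bonds, the bond orders are of Wiberg's kind, in the IAO basis.

On the matter of an intermediate, the path runs in one stage.

Now walk from the reactant end. Keep your eye on the two gaps across which the partners join, from C1 to O7 and from O9 to C3, and on the energy that goes with them. On the way up, at 26% of the stretch of the path in which the bonds change the electronic energy at B3LYP-D3(BJ)/def2-SVP in the gas phase is 3.9 kcal/mol above the complex of the two partners, with C1-O7 at 2.10 Å (bond order 0.22), O9-C3 at 2.35 Å (0.15).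

Where is the top? In the calculation, the transition state comes at 34% of the stretch of the path in which the bonds change, and judged by how far the bond changes have come, the transition state is early. The height there comes out as a 4.3 kcal/mol barrier in electronic energy above the complex of the two partners at B3LYP-D3(BJ)/def2-SVP in the gas phase. A single-point energy on the same geometry gives a 3.9 kcal/mol barrier in electronic energy above the complex of the two partners at ωB97M-V/def2-TZVP//B3LYP-D3(BJ)/def2-SVP in the gas phase.

You may also ask where each new bond reaches the midpoint of its change. For one bond, C1-O7 is half changed at 49% of the stretch of the path in which the bonds change. For the other, O9-C3 is half changed at 62% of that stretch.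

Beyond those midpoints, look at the same two distances again, and set their bond orders beside the energy. On the product side, at 75% of the stretch of the path in which the bonds change the electronic energy at B3LYP-D3(BJ)/def2-SVP in the gas phase is 13.8 kcal/mol below the complex of the two partners, with C1-O7 at 1.52 Å (bond order 0.83), O9-C3 at 1.88 Å (0.57).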